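Question: in the step below, which bonds are new on the product side, which are gone, and what margin belongs on a further step of its class? Read off the drawing `Fc1ccccc1/[CH:3]=[CH:5]/[CH2:7][B:4]1OCCO1>>Fc1ccccc1[C@@H:3]([CH:5]=[CH2:7])[B:4]1OCCO1`, C3 carries a phenyl ring and one hydrogen, C5 carries one hydrogen, and C7 carries two hydrogens and the boron atom B4. As drawn, from left to right, this step is a 1,3-borotropic shift of an allylboron compound. The phenyl ring bears a fluorine on the ring carbon next to the one that holds the three-carbon chain. The boron in the drawing belongs to a ring of five members: the boron itself, two oxygens and two methylene carbons. The reactant is an open chain of three carbons with the aryl ring at one end and the boron ring at the other. Its double bond joins C3 and C5 and is drawn trans, with the aryl ring and C7 on opposite sides, and B4 is bonded to the methylene carbon C7. The product is an isomer of the reactant. In it, C3 holds four different partners: the aryl ring, a hydrogen, B4 and C5. That makes C3 a stereocentre, drawn with one definite configuration, whereas the reactant has none. C5 and C7 now make up a vinyl group with a methylene end. The new bond is B4-C3, and B4-C7 is lost. C5-C3 drops to a single bond, and C7-C5 rises to a double bond.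

Electronic energies in the gas phase are used throughout; by reaction energy is meant the difference between the reactant and the product, each at its lowest located minimum; the geometries come from B3LYP-D3(BJ)/def2-SVP and stay the same at both levels. This step's reaction energy reads 6.8 kcal/mol at B3LYP/def2-SVP and 4.3 kcal/mol at B3LYP-D3(BJ)/def2-SVP: the reaction energy shifts by -2.5 kcal/mol. In this class, with 211 steps counted, the same change of level shifts the reaction energy by -1.9 kcal/mol in the median, by -2.9 kcal/mol to -0.8 kcal/mol in eight of ten; among those counted, this step lies inside that span. As to a further step of the class, the class's rule gives its reaction energy at B3LYP-D3(BJ)/def2-SVP as the one at B3LYP/def2-SVP less 1.9 kcal/mol, allowing 1.1 kcal/mol, as far as that span reaches from the median; such a margin covers the move from one level to the other and says nothing of the error left at the second. Worked on this step, 6.8 kcal/mol less 1.9 kcal/mol makes 4.9 kcal/mol; the calculation at B3LYP-D3(BJ)/def2-SVP has 4.3 kcal/mol; the difference, 0.6 kcal/mol, is inside the margin.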